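I start with what is drawn. One partner is `O=[C:8]=[CH:1]Cl`. C8 carries the carbonyl oxygen and is doubly bonded to C1. C1 carries a chlorine and a hydrogen. The other partner is `C1CO[CH:2]=[CH:4]C1`, a six-membered ring with one oxygen in it. C2 is bonded to that ring oxygen. C4 is the other end of the double bond and is bonded to a methylene carbon of the ring. The product is `O=[C:8]1[C@@H:1](Cl)[C@@H:2]2OCCC[C@H:4]12`. I read off what must happen. C1-C2 forms. C8-C4 forms. C1-C8 drops to a single bond. C4-C2 drops to a single bond. A four-membered ring results, fused to the six-membered one.

What would one expect from the structures alone? The forecaster reasoned that the ring oxygen pushes electron density onto C4. It reasoned that C2 could carry positive charge once C4 has attacked. The forecaster judged C8 to be the electrophilic site of the other partner, and it thought that the chlorine on C1 would steady negative charge on that fragment. C4 should therefore attack C8 at the outset, so C8-C4 was expected to change before C1-C2. The forecaster pictured a single saddle followed by a charge-separated region, and it expected C1-C2 to close only after that, so that the path would run in two stages. It reasoned that the saddle would be early, since C1-C2 should be untouched there. The forecaster thought that the two partners complement each other, so the barrier should be small for a ring-forming addition.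

Now I walk the path. I need conventions before I quote anything. For the energies, the level is B3LYP-D3(BJ)/def2-SVP in the gas phase and the energies are given in electronic energy, unless something else is named; a barrier is counted from the complex of the two partners. For the bonds, the charges are IAO charges and the bond orders are of Wiberg's kind, in the IAO basis.

I look at the reactant end and ask where the four carbons stand. 2% into the stretch of the path in which the bonds change, the electronic energy at B3LYP-D3(BJ)/def2-SVP in the gas phase stands at 6.2 kcal/mol above the complex of the two partners; C1-C2 is 2.91 Å long (bond order 0.01), C8-C4 is 2.44 Å long (0.11).

Next I want the top of the climb. Where is it? The transition state lies at 27% of the stretch of the path in which the bonds change. Its height comes out as a barrier in electronic energy above the complex of the two partners at B3LYP-D3(BJ)/def2-SVP in the gas phase that comes to 15.1 kcal/mol. The second level, on the same geometry, yields a barrier in electronic energy above the complex of the two partners at ωB97M-V/def2-TZVP//B3LYP-D3(BJ)/def2-SVP in the gas phase that comes to 19.5 kcal/mol. On the height, the blind forecast of 13.0 kcal/mol for the barrier in electronic energy above the complex of the two partners at B3LYP-D3(BJ)/def2-SVP in the gas phase came out 2.1 kcal/mol too low. The blind forecast that the transition state would be early holds: judged by how far the bond changes have come, the transition state is early.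

Which of the two new bonds is the one to watch at the saddle? In the calculation, C8-C4 is further along than C1-C2 at the transition state. I check the midpoints of both. C8-C4 is half changed at 24% of the stretch of the path in which the bonds change. C1-C2 is half changed at 62% of that stretch. Now the sequence: the blind forecast that C8-C4 would change before C1-C2 along the path holds: along the path C8-C4 changes before C1-C2.

I move on to the product end and look at the closed ring. 99% into the stretch of the path in which the bonds change, the electronic energy at B3LYP-D3(BJ)/def2-SVP in the gas phase stands at 6.8 kcal/mol below the complex of the two partners; C1-C2 is 1.67 Å long (bond order 0.88), C8-C4 is 1.52 Å long (0.93).

One question is left, the shape of the path as a whole. The blind forecast that the path would run in two stages does not hold: the path runs in one stage.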